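`CC(=O)[N-:7]/[N+:2](C)=[N:4]/C.C1CC1[C:8]#[CH:5]`

What sits on the reacting atoms? One molecule is a chain of three nitrogens. The end atom N7 carries an acetyl group and a formal negative charge, the middle atom N2 carries a methyl group and a formal positive charge, and the far end atom N4 carries a methyl group. The other molecule is an alkyne: C8 carries a cyclopropyl group and C5 is the terminal carbon with its hydrogen. The reaction as drawn is `CC(=O)[N-:7]/[N+:2](C)=[N:4]/C.C1CC1[C:8]#[CH:5]>>CC(=O)[N:7]1[N:2](C)[N:4](C)[C:8](C2CC2)=[CH:5]1`.

As drawn, from left to right, this step is a 1,3-dipolar cycloaddition of an azimine to an alkyne.

Which bonds change? The drawing shows N4-C8 and N7-C5 as new bonds. N4-N2 drops to a single bond and C8-C5 drops to a double bond. The product is drawn with a five-membered ring.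

What might one expect of the barrier? The forecaster reasoned that the acetyl group on N7 made the dipole less nucleophilic and raised the barrier. The cyclopropyl group on C8 was thought to be a mild donor. The forecaster expected a barrier below that of azides with simple alkynes because it judged azimines higher in energy and more polarizable.

And of the overall energy? The forecaster reasoned that two strong sigma bonds replaced one alkyne pi bond and the delocalised pi system of the dipole. It assumed the product had no extra ring stabilisation because N2 and N4 were saturated. It thought the azimine a high-energy species. It concluded that the step was clearly exothermic.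

How high is the climb? What follows is electronic energy at ωB97M-V/def2-TZVP on geometries from B3LYP-D3(BJ)/def2-SVP in the gas phase wherever nothing else is named, with each barrier counted from the separated molecules. The calculation gives a barrier of 15.4 kcal/mol in electronic energy above the separated molecules at ωB97M-V/def2-TZVP//B3LYP-D3(BJ)/def2-SVP in the gas phase. The blind forecast of 16.0 kcal/mol for the barrier in electronic energy above the separated molecules at ωB97M-V/def2-TZVP//B3LYP-D3(BJ)/def2-SVP in the gas phase lies 0.6 kcal/mol over the calculated value and counts as a hit.

What does the kind of energy do to that value? Zero-point energy is the energy of vibration that a molecule keeps even in its lowest state. With that term the saddle point shows a barrier of 16.6 kcal/mol in electronic energy with zero-point energy above the separated molecules at ωB97M-V/def2-TZVP//B3LYP-D3(BJ)/def2-SVP in the gas phase. Enthalpy brings a barrier of 16.0 kcal/mol in enthalpy above the separated molecules at ωB97M-V/def2-TZVP//B3LYP-D3(BJ)/def2-SVP in the gas phase. Free energy brings a barrier of 30.0 kcal/mol in free energy (harmonic, 1 atm) above the separated molecules at ωB97M-V/def2-TZVP//B3LYP-D3(BJ)/def2-SVP in the gas phase. The Grimme treatment of the low modes gives a barrier of 30.3 kcal/mol in free energy (low modes after Grimme, 1 atm) above the separated molecules at ωB97M-V/def2-TZVP//B3LYP-D3(BJ)/def2-SVP in the gas phase. The other standard state gives a barrier of 28.1 kcal/mol in free energy (harmonic, 1 M) above the separated molecules at ωB97M-V/def2-TZVP//B3LYP-D3(BJ)/def2-SVP in the gas phase. With both of these choices in place the saddle point stands at a barrier of 28.4 kcal/mol in free energy (low modes after Grimme, 1 M) above the separated molecules at ωB97M-V/def2-TZVP//B3LYP-D3(BJ)/def2-SVP in the gas phase.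

What does the level do on unchanged geometries? With the saddle point and the minima on both sides kept as optimised at B3LYP-D3(BJ)/def2-SVP, the barrier in electronic energy above the separated molecules in the gas phase comes to 8.6 kcal/mol at B3LYP-D3(BJ)/def2-SVP, 16.9 kcal/mol at B3LYP/6-31G(d), 13.8 kcal/mol at B3LYP-D3(BJ)/def2-TZVP, 7.7 kcal/mol at PBE0-D3(BJ)/def2-SVP and 15.4 kcal/mol at ωB97M-V/def2-TZVP. Three comparisons run from the geometry's own level. Set against B3LYP-D3(BJ)/def2-SVP, B3LYP/6-31G(d)//B3LYP-D3(BJ)/def2-SVP raises the barrier, counted from the separated molecules, by 8.3 kcal/mol, both in electronic energy in the gas phase. Next, set against B3LYP-D3(BJ)/def2-SVP, B3LYP-D3(BJ)/def2-TZVP//B3LYP-D3(BJ)/def2-SVP raises the barrier, counted from the separated molecules, by 5.2 kcal/mol, both in electronic energy in the gas phase. Then, set against B3LYP-D3(BJ)/def2-SVP, PBE0-D3(BJ)/def2-SVP//B3LYP-D3(BJ)/def2-SVP moves the barrier, counted from the separated molecules, by 0.9 kcal/mol, which counts as about the same, both in electronic energy in the gas phase.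

Solvent comes last. Going from the gas phase to a conductor-like polarizable continuum model of acetonitrile at B3LYP-D3(BJ)/def2-SVP, in electronic energy, raises the barrier, counted from the separated molecules, by 3.7 kcal/mol. With the second model of that solvent, going from the gas phase to the SMD (solvation model based on density) continuum model of acetonitrile at B3LYP-D3(BJ)/def2-SVP, in electronic energy, raises the barrier, counted from the separated molecules, by 3.2 kcal/mol. Going from the gas phase to a conductor-like polarizable continuum model of toluene at B3LYP-D3(BJ)/def2-SVP, in electronic energy, raises the barrier, counted from the separated molecules, by 2.1 kcal/mol. With the second model of that solvent, going from the gas phase to the SMD (solvation model based on density) continuum model of toluene at B3LYP-D3(BJ)/def2-SVP, in electronic energy, raises the barrier, counted from the separated molecules, by 1.5 kcal/mol.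

Where does the step lead? The path ends with a -47.7 kcal/mol reaction energy in electronic energy between the minima at the two ends of the path at ωB97M-V/def2-TZVP//B3LYP-D3(BJ)/def2-SVP in the gas phase. It also carries a -47.9 kcal/mol reaction energy in electronic energy between the minima at the two ends of the path at B3LYP-D3(BJ)/def2-SVP in the gas phase. The molecules apart show a -65.8 kcal/mol reaction energy in electronic energy between the separate, relaxed molecules of the two sides at ωB97M-V/def2-TZVP//B3LYP-D3(BJ)/def2-SVP in the gas phase. The blind forecast of -45.0 kcal/mol for the reaction energy in electronic energy between the separate, relaxed molecules of the two sides at ωB97M-V/def2-TZVP//B3LYP-D3(BJ)/def2-SVP in the gas phase lies 20.8 kcal/mol over the calculated value.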